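Here is the problem as it is set. We take the step `N[CH2:9][NH:1][C:5](=O)O>>[H]/[N:1]=[CH:9]\N.O=[CH:5]O`, in which the reactant `N[CH2:9][NH:1][C:5](=O)O` gives the two products `[H]/[N:1]=[CH:9]\N` and `O=[CH:5]O`. How high is the barrier above the reactant, and what are the lengths of C5-H9, C9-H9 and N1-C5 at the transition state?

The energies are electronic energies at B3LYP-D3/TZVP in the gas phase, each side as the set optimised it, each molecule on its own: the energies and the saddle point come from the RGD1 data set, which assigned the saddle point to this reaction with a trained classifier and reports no path followed from it at a DFT level. Ours are the bond orders (Wiberg, IAO basis) and the IAO charges, at B3LYP-D3(BJ)/def2-SVP on the set's geometries.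

We read the drawing. In the reactant H9 sits on C9, C9 is bonded to N1, and N1 is bonded to the carboxyl carbon C5. In the products the former H9 sits on C5. So C9-H9 breaks, N1-C5 breaks, C5-H9 forms, and C9-N1 rises to a double bond. The reacting atoms C9, H9, C5 and N1 form a ring of four atoms at the transition state.

What would we say from the structures alone? The forecaster reasoned that a four-centre shift of a hydrogen should cost a great deal. It thought that the amino group on C9 would ease the barrier by steadying positive charge at that carbon. The forecaster argued that C5 should be a poor taker of the hydrogen, since its hydroxyl group and N1 both feed into it. For the geometry, the forecaster pictured the carboxyl fragment swinging away from N1 so that C5 could reach H9, and it expected N1-C5 to be strongly stretched. H9 was expected to lie between the two carbons, somewhat closer to C9.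

Now the height. The calculation gives a barrier above the reactant that comes to 82.1 kcal/mol. The blind forecast of 78.0 kcal/mol for the barrier came out 4.1 kcal/mol too low. Between the two sides we have a 28.4 kcal/mol reaction energy. The way back shows a reverse barrier of 53.7 kcal/mol above the separate products.

Next, where are the atoms in the ring? The optimised saddle point has 1.32 Å for C5-H9 and 1.68 Å for C9-H9 and 1.51 Å for N1-C5 at the transition state. On the bond from which the hydrogen departs: the forecast of 1.35 Å for C9-H9 came out 0.33 Å too short. For the bond between nitrogen and the carboxyl carbon, the forecast of 2.10 Å for N1-C5 came out 0.59 Å too long.

How far has each bond changed in this one picture? In bond order terms, C9-H9 stands at 72% of its change in bond order, and N1-C5 stands at 30% of its change in bond order. For the new bond, C5-H9 stands at 61% of its change in bond order.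

Answer: a barrier of 82.1 kcal/mol above the reactant at B3LYP-D3/TZVP; C5-H9 at 1.32 Å and C9-H9 at 1.68 Å and N1-C5 at 1.51 Å at the transition state.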